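`CCC(=O)C[N+:1]([B-:7](F)(F)[CH2:8][CH:9]=[CH2:3])=[CH2:6]>>CCC(=O)C[N:1]([B:7](F)F)[CH2:6][CH2:3][CH:9]=[CH2:8]`

`CCCC[N+:1]([B-:7](F)(F)[CH2:8][CH:9]=[CH2:3])=[CH2:6]>>CCCC[N:1]([B:7](F)F)[CH2:6][CH2:3][CH:9]=[CH2:8]`

The pair shown is made of two reactions of a single class: each time, from left to right as drawn, a transfer of the allyl group from boron to the imine carbon within the adduct of an allylborane with an imine, over a ring of six, giving an aminoborane.

Both reactions share one framework of labelled atoms and one set of bond changes. Each left-hand side is a single molecule: N1 carries a positive formal charge and a double bond to C6, B7 carries a negative formal charge and two fluorine atoms, and an allyl chain runs from B7 through C8 and C9 to C3, with its double bond between C9 and C3. Each right-hand side is a single neutral molecule in which B7 bears no carbon and an open chain of C6, C3, C9 and C8 stands on N1. On the right-hand side, C3-C6 is a new bond, joining the former imine carbon to the end of the allyl chain. C8-B7 is lost. C3-C9 drops to a single bond, C9-C8 rises to a double bond and N1-C6 drops to a single bond. The one changed group stands on a methylene carbon bonded to N1: a propanoyl group in the propanoyl member, a propyl group in the propyl member. The group's attached atom is a carbonyl carbon in the propanoyl member and a methylene carbon in the propyl member. Between the group and N1 stands that methylene carbon, on both sides of each reaction.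

What is compared throughout is the electronic reaction energy at B3LYP-D3(BJ)/def2-SVP; a difference of 1.0 kcal/mol or less is too close to call; above that, the lower reaction energy is the more negative or less positive one; both reaction energies are defined alike: the difference between the reactant and the product, each at its lowest located minimum, with the left-hand side subtracted; the four numbers rest on the structures optimised in the gas phase. In the gas phase the reaction energy of the propanoyl member is -25.5 kcal/mol and that of the propyl member -24.8 kcal/mol: a difference of 0.7 kcal/mol, too close to call. In a conductor-like polarizable continuum model of acetonitrile, -20.6 kcal/mol is computed as the reaction energy of the propanoyl member, -19.2 kcal/mol as that of the propyl member, so that the propanoyl member lies 1.4 kcal/mol lower. The propyl member's reaction energy less the propanoyl member's equals the energy of an exchange on paper, in which the propyl member's reaction runs forwards and the propanoyl member's backwards. As the medium changes, the propanoyl member's reaction energy shifts by +4.9 kcal/mol, the propyl member's by +5.6 kcal/mol; the difference was +0.7 kcal/mol and becomes +1.4 kcal/mol: a change of 0.7 kcal/mol. The count for this class covers 182 pairs built from 134 reactions: the median shift of a reaction energy is 5.5 kcal/mol in size, the median change of a difference 0.6 kcal/mol; eight in ten differences change by 1.2 kcal/mol or less; 102 pairs can be ranked in the gas phase, and in the conductor-like model of acetonitrile the ranking is unchanged in 86, reversed in none and lost, as too close, in 16; this pair was itself counted for the class. In the case of one more pair from this class, no correction is applied: the difference in the gas phase is taken over in the conductor-like model of acetonitrile, and eight times out of ten that misses by 1.2 kcal/mol or less; the ranking is kept in 86 of 102 ranked pairs; one reaction energy alone shifts by 5.5 kcal/mol in the median, at least double the 0.6 kcal/mol of a difference; what is measured is the change of medium, not the error of the continuum model. This pair: a change of 0.7 kcal/mol in the difference, within the 1.2 kcal/mol that covers eight pairs in ten; in the gas phase no lower member can be named, while in the conductor-like model of acetonitrile the propanoyl member lies lower.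

How often such an estimate holds was counted on some computed cases of the class; for further cases it may hold less often.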